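`C/[C:1](=[CH:6]/[C:4](C(F)(F)F)=[O:7])[O:8][CH:2]=O`

Question: what happens to the formyl shift from O8 to O7 when the group on C4 is changed from trifluoromethyl to tert-butyl?

The two reactants are `C/[C:1](=[CH:6]/[C:4](=[O:7])C(F)(F)F)[O:8][CH:2]=O` and `C/[C:1](=[CH:6]/[C:4](=[O:7])C(C)(C)C)[O:8][CH:2]=O`. Each has a methyl group on C1, which also carries O8 and through it the formyl carbon C2. C6 joins C1 to C4, and C4 carries the ketone oxygen O7 and the varied group. In the step O7-C2 forms and O8-C2 breaks, while C1-O8 and C6-C4 rise to double bonds and O7-C4 and C1-C6 drop to single bonds. The varied group sits next to O7, the atom that gains a bond.

The forecaster reasoned that the trifluoromethyl group would make O7 a poorer nucleophile. It argued that the same group would stabilise negative charge spread over C1, C6 and C4 at the transition state. The forecaster thought that a ketone beside trifluoromethyl would be uncomfortable, and it reasoned that this reactant would be destabilised. The tert-butyl group was expected to give that charge little stabilisation and to stand in the way of C2 at O7. The forecaster concluded that the trifluoromethyl member would have the lower barrier, and it guessed a definite gap between the two.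

Energies are given in electronic energy at ωB97M-V/def2-TZVP//B3LYP-D3(BJ)/def2-SVP in the gas phase, unless something else is named, and a barrier is counted from the reactant at its lowest located minimum. On the direction of the effect, the blind forecast that the trifluoromethyl member would have the lower barrier does not hold: the barrier in electronic energy above the reactant at its lowest located minimum at ωB97M-V/def2-TZVP//B3LYP-D3(BJ)/def2-SVP in the gas phase for the trifluoromethyl member, 14.3 kcal/mol, is higher than that for the tert-butyl member, 11.6 kcal/mol. The blind forecast of 2.0 kcal/mol for the gap by which the trifluoromethyl member would lie below the other, both barriers taken in electronic energy above the reactant at its lowest located minimum at ωB97M-V/def2-TZVP//B3LYP-D3(BJ)/def2-SVP in the gas phase, came out 4.7 kcal/mol too large. Set member against member in the calculation, the barrier in electronic energy above the reactant at its lowest located minimum at ωB97M-V/def2-TZVP//B3LYP-D3(BJ)/def2-SVP in the gas phase of the trifluoromethyl member lies 2.7 kcal/mol above that of the tert-butyl member.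

Now the transition state of each member, taken one bond at a time. The varied group stands next to O7, and the inquiry opens with O7-C2. At this bond, O7-C2 at the transition state of the trifluoromethyl member, 1.72 Å, is longer than that bond at the transition state of the tert-butyl member, 1.67 Å. At the departing oxygen, O8-C2 at the transition state of the trifluoromethyl member, 1.73 Å, is longer than that bond at the transition state of the tert-butyl member, 1.67 Å. The bond orders are of Wiberg's kind, in the IAO basis, at B3LYP-D3(BJ)/def2-SVP.

Taking the tert-butyl member on its own, O7-C2 at the transition state of the tert-butyl member, 1.67 Å, and O8-C2, 1.67 Å, are about the same, and O7-C2 and O8-C2 are about equally far along at the transition state of the tert-butyl member. Taking the trifluoromethyl member on its own, O7-C2 at the transition state of the trifluoromethyl member, 1.72 Å, and O8-C2, 1.73 Å, are about the same. Across the pair, the two members are about the same in the mean share of their change in bond order that the two forming and breaking bonds have made and the synchronicity, all at the transition state, and the transition state is central in both members.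

How does the step end? Between the two sides of the shift, the reaction energy in electronic energy between the separate, relaxed molecules of the two sides at ωB97M-V/def2-TZVP//B3LYP-D3(BJ)/def2-SVP in the gas phase for the tert-butyl member, -0.6 kcal/mol, and that for the trifluoromethyl member, 0.2 kcal/mol, are about the same. Last, the barrier in electronic energy above the reactant at its lowest located minimum at B3LYP-D3(BJ)/def2-SVP in the gas phase for the tert-butyl member, 10.4 kcal/mol, is lower than that for the trifluoromethyl member, 12.4 kcal/mol.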